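Start with what is drawn, and trust nothing else yet: `C1[CH:8]=[CH:2][CH:1]=[CH:9]1.C[CH:4]=[S:3]>>C[C@@H:4]1[C@H:8]2C[C@H:9]([CH:1]=[CH:2]2)[S:3]1`. Which groups sit on the reacting atoms? C4 carries a methyl group and one hydrogen, and S3, double-bonded to it, carries nothing further. C8 and C9 are the two ends of the diene, and each is bonded to the methylene carbon of the five-membered ring. C2 sits beside C8 and C1 beside C9, and C2 and C1 are joined by a single bond. Across the arrow, C8-C4 forms and C9-S3 forms. C4-S3 drops to a single bond, C8-C2 drops to a single bond, C1-C9 drops to a single bond, and C2-C1 rises to a double bond. At the transition state the reacting atoms form a ring of six atoms, and that transition state is endo, with methyl as the reference group.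

The step drawn here, read from left to right, is a hetero-Diels-Alder reaction of a diene with a thiocarbonyl compound.

What has to be known next? How high the saddle point lies, certainly, but a height needs a kind of energy and a zero. Which kinds are available, and from which starting points?

A convention comes ahead of any figure: read every energy as electronic energy at ωB97M-V/def2-TZVP on geometries from B3LYP-D3(BJ)/def2-SVP in the gas phase unless the sentence names something else, and every barrier as measured from the separated molecules. Read that way, the step has a barrier of 6.2 kcal/mol at ωB97M-V/def2-TZVP//B3LYP-D3(BJ)/def2-SVP in the gas phase, in electronic energy, above the separated molecules.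

Does a bare electronic energy describe a vibrating molecule? Zero-point energy is the vibrational energy that a molecule keeps even in its lowest vibrational state. Counted in, it leaves the step with a barrier of 8.4 kcal/mol at ωB97M-V/def2-TZVP//B3LYP-D3(BJ)/def2-SVP in the gas phase, in electronic energy with zero-point energy, above the separated molecules. Enthalpy is the next kind to check, and the step has a barrier of 7.5 kcal/mol at ωB97M-V/def2-TZVP//B3LYP-D3(BJ)/def2-SVP in the gas phase, in enthalpy, above the separated molecules.

What does free energy say? The calculation gives a barrier of 20.8 kcal/mol at ωB97M-V/def2-TZVP//B3LYP-D3(BJ)/def2-SVP in the gas phase, in free energy (harmonic, 1 atm), above the separated molecules. How much rests on the treatment of the low modes? Handled after Grimme, they give a barrier of 20.9 kcal/mol at ωB97M-V/def2-TZVP//B3LYP-D3(BJ)/def2-SVP in the gas phase, in free energy (low modes after Grimme, 1 atm), above the separated molecules. And the standard state? Under the other standard state, the Grimme treatment gives a barrier of 19.0 kcal/mol at ωB97M-V/def2-TZVP//B3LYP-D3(BJ)/def2-SVP in the gas phase, in free energy (low modes after Grimme, 1 M), above the separated molecules, and the harmonic treatment gives a barrier of 18.9 kcal/mol at ωB97M-V/def2-TZVP//B3LYP-D3(BJ)/def2-SVP in the gas phase, in free energy (harmonic, 1 M), above the separated molecules.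

Now the zero itself. Where does the count begin? The two molecules can be taken apart, or taken as the complex that they form, the minimum at the reactant end of the path. From that complex the step has a barrier of 10.0 kcal/mol at ωB97M-V/def2-TZVP//B3LYP-D3(BJ)/def2-SVP in the gas phase, in electronic energy, above the complex of the two partners. The same complex serves as the zero for a barrier of 13.3 kcal/mol at ωB97M-V/def2-TZVP//B3LYP-D3(BJ)/def2-SVP in the gas phase, in free energy (low modes after Grimme, 1 atm), above the complex of the two partners.

Where does the step lead? The step yields a -23.8 kcal/mol reaction energy at B3LYP-D3(BJ)/def2-SVP in the gas phase, in electronic energy, between the minima at the two ends of the path. The step also yields a -28.3 kcal/mol reaction energy at ωB97M-V/def2-TZVP//B3LYP-D3(BJ)/def2-SVP in the gas phase, in electronic energy, between the minima at the two ends of the path.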